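Let us begin at the reactant end, with every bond still as drawn. On the board we have `C/[N:3]=[C:1](C)/[CH:4]=[C:8](\C)O`. N3 carries a methyl group and is doubly bonded to C1. C1 has its own methyl group and a single bond to C4, the one carbon in the chain that bears a hydrogen. C4 is doubly bonded to C8, and C8 holds a methyl group and the hydroxyl group. So we have a chain of four atoms, N3, C1, C4, C8, with the double bonds at its two outer links.

Now the other end, `C[N:3]1[C:1](C)=[CH:4][C:8]1(C)O`. The chain has closed on itself, and the product is a ring of four atoms. We can read the changes straight off the two drawings. C8-N3 forms. C8-C4 drops to a single bond. C1-C4 rises to a double bond. C1-N3 drops to a single bond. In the product C8 has four single bonds, to its methyl group, to the hydroxyl oxygen, to C4 and to N3. At the saddle point the reacting atoms themselves make up a ring of four atoms.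

What do we want to know? How long is the N3 to C8 distance where the bond changes set in, and what does the energy stand at there? Where on the path does the transition state lie? How high is the barrier?

We need two conventions on the board. On the bond measures, by bond order is meant the Wiberg bond order in the IAO basis, by charge the IAO charge. On the energies, unless something else is named, an energy here is an electronic energy at B3LYP-D3(BJ)/def2-SVP in the gas phase, and a barrier is counted from the minimum at the reactant end of the path.

Let us walk the path and keep our eyes on the two ends of the chain, N3 and C8. In the computed path, 2% into the stretch of the path in which the bonds change, the electronic energy at B3LYP-D3(BJ)/def2-SVP in the gas phase stands at 26.2 kcal/mol above the minimum at the reactant end of the path; C8-N3 is 2.40 Å long (bond order 0.12).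

Next we look for the top. How many stages does the path have? As the calculation has it, the path has a single stage. As for the position of the top, the transition state lies at 44% of the stretch of the path in which the bonds change. Measured on the bonds themselves, judged by how far the bond changes have come, the transition state is central.

We keep watching the same pair of atoms on the other side of the saddle point, and we ask where the new bond stands there. For the ring-closing bond, C8-N3 reaches half of its change at 49% of the stretch of the path in which the bonds change. Right beside that mark, 50% into the stretch of the path in which the bonds change, the electronic energy at B3LYP-D3(BJ)/def2-SVP in the gas phase stands at 34.9 kcal/mol above the minimum at the reactant end of the path; C8-N3 is 2.03 Å long (bond order 0.49).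

That leaves the height of the climb. The path's own top corresponds to a 35.2 kcal/mol barrier in electronic energy above the minimum at the reactant end of the path at B3LYP-D3(BJ)/def2-SVP in the gas phase. A second treatment of the same geometries yields a 34.2 kcal/mol barrier in electronic energy above the minimum at the reactant end of the path at ωB97M-V/def2-TZVP//B3LYP-D3(BJ)/def2-SVP in the gas phase.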